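`c1ccc([C@H:6]2[CH:1]=[CH:9][CH2:7]2)nc1`

Notes to self on this one. Groups at the reacting atoms, straight off the drawing: a pyridyl group on C6, joined through the pyridine carbon next to nitrogen, and hydrogens alone on C1, C9 and C7. The reaction as drawn is `c1ccc([C@H:6]2[CH:1]=[CH:9][CH2:7]2)nc1>>c1ccc(/[CH:6]=[CH:1]\[CH:9]=[CH2:7])nc1`. As drawn, from left to right, this step is an electrocyclic ring opening of a cyclobutene.

The reactant, `[CH:9]1=[CH:1][C@H:6](c2ccccn2)[CH2:7]1`, holds a four-membered carbon ring: C6, C1, C9 and C7 in that order around it, with C7 bonded back to C6. C1 and C9 carry the ring's double bond, and each of them bears one hydrogen. C7 is a methylene carbon with two hydrogens. C6 is the saturated ring carbon with one hydrogen and the pyridyl group, and it is the one stereocentre of the molecule, drawn with a single configuration. The pyridine ring is six-membered, is drawn the same on both sides, and none of its atoms carries a label.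

As drawn, C6-C7 breaks, C6-C1 rises to a double bond, C9-C7 rises to a double bond and C1-C9 drops to a single bond. New in the product, `[CH2:7]=[CH:9]/[CH:1]=[CH:6]\c1ccccn1`, is an open chain of four carbons: C6 is now an alkene carbon bearing the pyridyl group and one hydrogen, C7 is a terminal methylene end, and the pyridyl group and C9 stand cis across C6-C1. The stereocentre at C6 is gone.

Gas phase, electronic energies, barriers from the reactant at its lowest located minimum; the geometries come from B3LYP-D3(BJ)/def2-SVP. This step's barrier reads 37.6 kcal/mol at M06-2X/def2-TZVP and 38.2 kcal/mol at ωB97M-V/def2-TZVP, a move by +0.6 kcal/mol. Over 208 steps of the class, computed alike, that change has a median of +0.3 kcal/mol; its middle eight tenths run from 0.0 kcal/mol to +0.9 kcal/mol: this step lies inside that span. Between M06-2X/def2-TZVP and ωB97M-V/def2-TZVP the class's median move is small, +0.3 kcal/mol: on a next step of this class computed alike it is the allowance that counts: 0.6 kcal/mol around the barrier at M06-2X/def2-TZVP with the median added, as in eight of ten or more of these steps. For this step too the sum came within the allowance: 37.9 kcal/mol, 0.3 kcal/mol from its barrier at ωB97M-V/def2-TZVP.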